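`C[CH:3]=[N+:6]=[N-:5].C/[N:8]=[CH:4]/CCC#N`

On C3 of the diazo compound `C[CH:3]=[N+:6]=[N-:5]` sit a methyl group and one hydrogen, and the diazo unit runs from C3 through N6, which carries the formal positive charge, to the terminal N5, which carries the formal negative charge. In the imine `C/[N:8]=[CH:4]/CCC#N`, N8 bears a methyl group, and C4, joined to N8 by the double bond, bears one hydrogen and a chain of two methylene units that ends in a cyano group. The product is drawn as `C[C@@H:3]1[N:6]=[N:5][N:8](C)[C@H:4]1CCC#N`. The step drawn here, read from left to right, is a 1,3-dipolar cycloaddition of a diazo compound to an imine.

Neither methyl group nor the cyano group is among the bonds that change. Two bonds form, and each joins one molecule to the other. C3-C4 is the new carbon-carbon bond, between the substituted carbon of the diazo compound and the imine carbon. N5-N8 is the new nitrogen-nitrogen bond, between the terminal nitrogen of the diazo unit and the imine nitrogen. C3-N6 drops to a single bond, and C4-N8 drops to a single bond. N6-N5 is drawn as a double bond on both sides of the arrow. At the saddle point the reacting atoms C3, C4, N8, N5 and N6 form a ring of five atoms.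

The product is a five-membered ring of two carbons and three nitrogens, drawn with no formal charges. In it C3 bears the methyl group and a hydrogen, C4 bears a hydrogen and the cyano-ended chain, and N8 bears its methyl group. C3 and C4 each have a defined configuration as drawn.

B3LYP-D3(BJ)/def2-SVP, gas phase, for energies, geometries and harmonic frequencies alike; in this class two molecules meet at the saddle point, and both barriers count from the separated molecules. Vibrations keep half a quantum each even at absolute zero: the zero-point energy; its change on the way to the saddle point goes into the barrier. In electronic energy 14.1 kcal/mol, with zero-point energy 15.7 kcal/mol: this reaction's correction comes to +1.6 kcal/mol. In the 54 reactions counted for this class the median correction is +1.7 kcal/mol, four in five from +1.2 kcal/mol to +2.1 kcal/mol. For a further reaction of the class: its electronic barrier plus 1.7 kcal/mol, margin 0.5 kcal/mol: enough in at least four of five counted reactions. 14.1 kcal/mol plus 1.7 kcal/mol makes 15.8 kcal/mol; computed: 15.7 kcal/mol; the gap, 0.1 kcal/mol, lies inside the margin.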